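Which bonds have to be made and broken in `Fc1ccccc1[C@H:7]1[CH:1]=[CH:5][S:4]1>>Fc1ccccc1/[CH:7]=[CH:1]/[CH:5]=[S:4]`?

As drawn, from left to right, this step is a four-electron ring opening of a 2H-thiete.

S4-C7 breaks, and that is the one bond lost outright. No new bond forms between atoms that were unbonded on the left. The other changes lie in bonds that exist on both sides.

What are the two molecules? The one on the left is a ring of four atoms, three carbons and one sulfur, with a single carbon-carbon double bond inside it. The one on the right is an open chain, a thioaldehyde carrying an alkene, in which sulfur stands at the end of the chain.

What becomes of the bonds that survive? C1-C7 rises to a double bond. C5-C1 drops to a single bond. S4-C5 rises to a double bond, and this is the thioaldehyde group of the product.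

What sits at the reacting atoms? C7 carries a hydrogen and a fluorophenyl group, whose fluorine stands on the aryl carbon next to the one attached to C7. C1 and C5 carry one hydrogen each, and S4 carries none.

What happens to the stereochemistry as drawn? C7 is a stereocentre on the left and an alkene carbon on the right. The C1-C7 double bond is drawn trans, with the aryl group and C5 on opposite sides.

Energies, geometries and harmonic frequencies alike come from B3LYP-D3(BJ)/def2-SVP, gas phase; each reaction energy is the difference between the reactant and the product, each at its lowest located minimum: what the product side has, less what the reactant side has; throughout this class one molecule becomes another; 298.15 K, every species an ideal gas at 1 atm; the entropy term means minus the temperature times the entropy of the product side less that of the reactant side, so lost entropy shows as a plus.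

This step's reaction energy is -14.5 kcal/mol in electronic energy and -14.8 kcal/mol in free energy: a correction of -0.3 kcal/mol.

The number of molecules stays the same, so translation and nearly all rotation carry over: the entropy term alone comes to -0.7 kcal/mol; beside the entropy term stands +0.4 kcal/mol of zero-point energy and thermal enthalpy.

Whatever the class, over 17,607 computed steps in which one molecule becomes another, the largest with 26 non-hydrogen atoms, the median correction is +0.1 kcal/mol, four in five from -1.6 kcal/mol to +3.1 kcal/mol; a step of an unknown class can go by the rule by the count of molecules: its electronic reaction energy alone, with a margin of 3.0 kcal/mol.

For the 106 steps counted in this class alone the correction has a median of -1.0 kcal/mol and spans -1.6 kcal/mol to -0.2 kcal/mol in four cases of five; the step told here stands inside that range.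

The class's rule gives a further step's reaction energy in free energy as its electronic reaction energy less 1.0 kcal/mol, and its margin is 0.8 kcal/mol (how far that range reaches from its median: at least four in five of the counted steps stay within that margin); it is the correction's spread that the margin measures: how accurate the reaction energy is at this level is another matter; 0.8 kcal/mol on a median correction of 1.0 kcal/mol: more than half: what the class adds for a further step is the direction of the correction more than a number.

This step by the count of molecules: -14.5 kcal/mol unchanged, against -14.8 kcal/mol from the calculation, a gap of 0.3 kcal/mol, inside the count's margin of 3.0 kcal/mol.

By the class's median, -14.5 kcal/mol less 1.0 kcal/mol, the estimate for this step is -15.5 kcal/mol: a gap of 0.7 kcal/mol to the computed -14.8 kcal/mol, inside the class's margin of 0.8 kcal/mol; the nearer estimate is the one by the count of molecules. On the same geometries the more reliable ωB97M-V/def2-TZVP gives this step an electronic reaction energy of -6.9 kcal/mol.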